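`[nH]1c(c(c([nH]c1=O)C)/C=C/C(N[CH2:4][C@H:7]1[CH2:3][N:1]([CH2:2][CH2:9][CH2:6]1)[c:8]1c(F)cc(c[cH:5]1)N1C[C@H](CNC(C)=O)OC1=O)=O)=O`

I start with the ring that moves, C2-C9-C6-C7-C3-N1, and I find it in the whole drawing. Here is the molecule: `[nH]1c(c(c([nH]c1=O)C)/C=C/C(N[CH2:4][C@H:7]1[CH2:3][N:1]([CH2:2][CH2:9][CH2:6]1)[c:8]1c(F)cc(c[cH:5]1)N1C[C@H](CNC(C)=O)OC1=O)=O)=O`

N1 is the ring nitrogen, and it is bonded to C8 of a fluorinated benzene ring. The fluorine sits on the ring carbon next to C8. Across that benzene ring hangs an oxazolidinone bearing an acetamide arm. C7 carries C4, and C4 leads through an amide and an alkene to a methyl-bearing uracil ring. I watch the saturated ring and leave the rest aside. The step is a piperidine ring moving out of its chair. A chair stands at the start and a twist-boat at the end. In the chair, C4 on C7 is equatorial. The source of both energies and geometries is OrbMol v2, a neural network potential. Before I open its result, I go through the forecast.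

The forecaster began from the familiar cost of taking a saturated ring out of its chair, with a twist-boat lying some way above it. N1 carried the fluorinated aryl ring and was partly conjugated with it, the forecaster reasoned, and a flatter nitrogen offered less torsional strain to pass through, which trimmed the barrier a little. The fluorine beside C8 turned the aryl group and crowded C2 and C3, but the forecaster judged that the aryl group could rotate away at little cost, with only a brief loss of conjugation. The substituent on C7 could hold a pseudo-equatorial place in a suitable twist-boat, which added only a small penalty in the forecaster's view. The long amide arm was flexible and far from the twisting bonds, and any gas-phase contact from its amide hydrogen to the ring nitrogen or the aryl face looked weak, given the delocalised nitrogen electrons. The forecaster settled on a barrier a little under the carbocyclic value and a twist-boat at about the usual height above the chair.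

Now the calculation. Barriers count from the first minimum, in gas-phase electronic energy. How high is the top? The path crosses a barrier of 10.9 kcal/mol. The path was followed from a single initial conformer. The step ends 5.9 kcal/mol above its start, which leaves 5.0 kcal/mol for the reverse step.

What does the ring do at the top? I read the ring, then the nitrogen, then the aryl tilt. At the saddle point the ring's puckering amplitude comes to 0.57 Å; it is 0.56 Å in the chair and 0.77 Å in the twist-boat. The sum of the three bond angles at N1 goes from about 345° in the chair to 349° at the saddle and to about 345° in the twist-boat. The tilt about C8-N1, counted from flat, measures about 50° in the transition state. The potential imitates ωB97M-V with def2-TZVPD.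

Now I hold the forecast against these figures. On the barrier the forecaster gave 9.8 kcal/mol, which is 1.1 kcal/mol too low. For end minus start the guess stood at 5.2 kcal/mol, 0.7 kcal/mol too low. This is the first leg of a ring inversion; the way on to the other chair was not computed.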